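Problem. The reaction is `C[CH2:1][CH:5](N)[CH2:7][C:6](N)(N)[NH2:9]>>N[C:6](N)=[NH:9].N[CH:5]=[CH2:7].C[CH3:1]`: one open-chain reactant, `CCC(N)CC(N)(N)N`, gives three molecules, `N=C(N)N`, `C=CN` and `CC`. How high is the barrier, and what is the reaction energy? The convention for the answer: barriers are counted from the reactant as the data set optimised it on its own; unless something else is named they are given in electronic energy, in the gas phase, at B3LYP-D3/TZVP. Bond orders and charges are ours, at B3LYP-D3(BJ)/def2-SVP on the geometries of the RGD1 data set; the energies are that set's own, at B3LYP-D3/TZVP; the set assigned the saddle point to this reaction with a trained classifier, and it reports no path followed from it at a DFT level.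

Solution. I read the bonds off the drawn structures. In the reactant, C1 is the methylene of the ethyl group and is bonded to C5, the carbon that bears an amino group. C5 is bonded to C7, C7 to C6, and C6 carries three nitrogens, one of them N9 with H9 on it. In the products, C1 holds the former H9 and the ethyl group has become ethane; C5 and C7 share a double bond; C6 and N9 share a double bond. So C1-H9 forms, while N9-H9 breaks, C6-C7 breaks and C5-C1 breaks. C6-N9 rises to a double bond and C5-C7 rises to a double bond. Counting the reacting atoms round, C1, H9, N9, C6, C7, C5, gives a ring of six atoms at the saddle point.

What does that ring look like? The calculation gives C1-H9 at 1.33 Å and N9-H9 at 1.39 Å and C6-C7 at 1.66 Å and C5-C1 at 2.67 Å at the transition state.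

How far has each of the four bonds come? A note on definitions: the charges are IAO charges and the bond orders are of Wiberg's kind, in the IAO basis, at B3LYP-D3(BJ)/def2-SVP on the data set's geometries. For the hydrogen between N9 and C1, the calculation says that C1-H9 has made 55% of its change in bond order at the transition state, and N9-H9 has made 57% of its change in bond order. For the two carbon-carbon bonds it says that C5-C1 has made 79% of its change in bond order, and C6-C7 has made 19% of its change in bond order. Side by side, the bond order of C6-C7 at the transition state, 0.78, is larger than that of C5-C1, 0.21.

Do the two bonds that gain double-bond character show it at the saddle point? The calculation finds a bond order of 1.18 for C6-N9 at the transition state and a bond order of 1.16 for C5-C7.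

Where does charge sit on the two ends of the bond that has changed so much? The calculation puts -0.45 e on C1 and 0.07 e on C5.

How evenly do the changes run, and where does the saddle point stand between the two sides? The calculation gives a synchronicity of 0.79 at the transition state. As an overall figure, on average the four forming and breaking bonds stand at 52% of their change in bond order at the transition state, and this is a central transition state.

Now the energies. How high is the saddle point? The calculation gives a barrier of 87.1 kcal/mol in electronic energy at B3LYP-D3/TZVP in the gas phase (above the reactant as the data set optimised it on its own). What does splitting one molecule into three cost or return? It gives a reaction energy of 18.7 kcal/mol in electronic energy at B3LYP-D3/TZVP in the gas phase (between the molecules of the two sides, each as the data set optimised it on its own). For the way back, three molecules into one, the calculation has a reverse barrier in electronic energy at B3LYP-D3/TZVP in the gas phase (above the separate products, each as the data set optimised it on its own) that comes to 68.4 kcal/mol.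

Answer: a barrier of 87.1 kcal/mol in electronic energy at B3LYP-D3/TZVP in the gas phase (above the reactant as the data set optimised it on its own); a reaction energy of 18.7 kcal/mol in electronic energy at B3LYP-D3/TZVP in the gas phase (between the molecules of the two sides, each as the data set optimised it on its own).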